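The forecaster thought at once of two events packed into one step. To the forecaster, the small ring would open while an alkyl group shifted from one carbon to its neighbour.

What do the drawn structures show? The reactant is `C[C:7]1(O)[N:1]=[C:4]1[CH2:5][CH2:6]C`, a three-membered ring of C7, N1 and C4. C7 bears a methyl group and a hydroxyl group, and C4 bears the chain that runs through C5 and C6. The product is `C/[C:7](O)=[N:1]\[C:4](=[CH2:5])[CH2:6]C`, an open chain. Between the two pictures C7-C4 breaks, C5-C6 breaks and C6-C4 forms. C5-C4 rises to a double bond, C7-N1 rises to a double bond, and C4-N1 drops to a single bond.

How high did the forecaster expect the barrier to be? The forecaster reasoned that the ring opening alone should be the cheaper part, since the groups on C7 would support the charge building up there. The forecaster argued that the alkyl shift would be costly, because alkyl groups were thought to migrate reluctantly and the receiving carbon would be gathering electrons. Coupling both events in one transition state was expected to demand heavy distortion, so the forecaster expected a climb above what a plain ring opening would need.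

Where did the forecaster expect the transition state to lie? The forecaster reasoned that both the ring cleavage and the migration would have to be advanced before the new double bonds could stabilise anything. It reasoned that the transition state should therefore look like the product, that is, late. The forecaster pictured C7-C4 as stretched beyond bonding range, and it thought that C6-C4 would be drawn in closer than a usual bridging contact.

Whose numbers come next?

The RGD1 data set reports no path followed from this saddle point at a DFT level; it assigned the saddle point to this reaction with a trained classifier. The saddle point and the energies are the set's: electronic energies at B3LYP-D3/TZVP in the gas phase, each side as the set optimised it. Ours, at B3LYP-D3(BJ)/def2-SVP on the set's geometries, are the bond orders (Wiberg, IAO basis) and the IAO charges.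

What does the geometry at the saddle point look like? The calculation gives lengths of 1.87 Å for C6-C4 and 2.25 Å for C5-C6 and 1.55 Å for C7-C4 at the transition state. On the two breaking bonds: the bond order of C5-C6 at the transition state, 0.33, is smaller than that of C7-C4, 0.76. The forming bond shows a bond order of 0.53 for C6-C4 at the transition state.

How far has each bond come? For the migrating carbon, C6-C4 has made 53% of its change in bond order, and C5-C6 has made 67% of its change in bond order. For the ring bond, C7-C4 has made 22% of its change in bond order. Over all three, the three forming and breaking bonds have made 47% of their change in bond order on average, and the calculation gives a synchronicity of 0.73 at the transition state.

What of the bonds that only change in order? The calculation gives a bond order of 1.28 for C5-C4 at the transition state, a bond order of 1.26 for C4-N1 and a bond order of 1.08 for C7-N1.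

Where does the charge sit? The calculation puts a charge of 0.36 e on C7 and a charge of 0.06 e on C4.

How high is the climb? The calculation gives a 78.5 kcal/mol barrier above the reactant. For the step as a whole it gives a reaction energy of -23.0 kcal/mol. The way back has a reverse barrier of 101.5 kcal/mol above the product.

Now the verdicts, one item at a time. On the forming bond: the blind forecast of 2.05 Å for C6-C4 at the transition state is 0.18 Å longer than the calculated value. On the ring bond: the forecast of 2.15 Å for C7-C4 is 0.60 Å longer than the calculated value. On the look of the saddle point: the blind forecast that the transition state would be late does not hold: this is a central transition state. On the height: the blind forecast of 62.0 kcal/mol for the barrier lies 16.5 kcal/mol under the calculated value.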